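The bonds to make and break stand in this drawing: `CCC(=O)[N:3]=[S@:4](C)[C:2](C)(C)[CH3:7]>>CCC(=O)[NH:3][S:4]C.C[C:2](C)=[CH2:7]`. The step drawn here, read from left to right, is a syn elimination of a sulfilimine over five centres, the nitrogen taking the beta hydrogen, giving an alkene and a sulfenamide. H7-N3 forms, while H7-C7 and C2-S4 break. H7 passes from C7 to N3, and S4 parts from C2. C7-C2 rises to a double bond. Between N3 and S4 the drawing has a double bond on the left and a single bond on the right. In the reactant, N3 bears a propanoyl group through its carbonyl carbon. S4 is drawn as a stereocentre and carries N3, C2 and a methyl group. C2 carries S4, C7 and two further methyl groups, and C7 is a methyl carbon with H7 among its three hydrogens. Two molecules stand on the right. In the sulfenamide `CCC(=O)[NH:3][S:4]C`, N3 holds the former H7, the propanoyl group and S4, and S4 holds N3 and a methyl group. In the alkene `[CH2:7]=[C:2](C)C`, C2 bears two methyl groups and a double bond to the methylene end C7. Barriers are told in electronic energy, at B3LYP-D3(BJ)/def2-SVP; a barrier is counted from the reactant at its lowest located minimum; the geometries are those optimised in the gas phase, and a solvent model enters by single-point energies on them. This step's barrier is 20.6 kcal/mol in the gas phase and 22.6 kcal/mol in a conductor-like polarizable continuum model of acetonitrile; that makes a shift of +2.0 kcal/mol. Taking the 75 counted steps of the class together, the shift of the barrier has +3.2 kcal/mol as its median and +1.2 kcal/mol to +4.6 kcal/mol as the span of eight in ten; this step belongs to those counted and lies within that span. Where a further step of this class comes in, the barrier in the gas phase plus 3.2 kcal/mol serves as the estimate of the one in the conductor-like model of acetonitrile, the margin being 2.0 kcal/mol (so far does the span reach from its median); such a margin leaves the continuum model's own error aside; the margin of this class is larger than half of its median shift (2.0 kcal/mol against 3.2 kcal/mol): in eight of ten counted steps the barrier shifts the same way, by +1.2 kcal/mol at one end and +4.6 kcal/mol at the other. Taking this step as the case, 20.6 kcal/mol plus 3.2 kcal/mol is 23.8 kcal/mol; in the conductor-like model of acetonitrile the calculation finds 22.6 kcal/mol, so that 1.2 kcal/mol lies between the two, inside the margin; without the 3.2 kcal/mol of the rule the gap is 2.0 kcal/mol. This step's gas-phase barrier is better taken from ωB97M-V/def2-TZVP, which on the same geometries gives 32.5 kcal/mol.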